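On the left of `FC(F)(F)[C:1]#[N+:7][O-:5].C1CC[C:4](=[S:3])CC1>>FC(F)(F)[C:1]1=[N:7][O:5][C:4]2(CCCCC2)[S:3]1`, C1 carries a trifluoromethyl group and is triply bonded to N7; N7 is bonded to O5, with a formal positive charge on N7 and a formal negative charge on O5. In the other molecule, C4 is a ring carbon of a cyclohexane skeleton and is doubly bonded to S3. As drawn, from left to right, this step is a 1,3-dipolar cycloaddition of a nitrile oxide to a thiocarbonyl group. C1-S3 and O5-C4 are the two new bonds, S3-C4 drops to a single bond, and C1-N7 is drawn double in the product, so a ring closes through C1, N7, O5, C4 and S3. How high is the saddle point on the way to that ring, and how does its height depend on the kind of energy, the level and the medium?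

The setting, unless another is named: electronic energy, ωB97M-V/def2-TZVP//B3LYP-D3(BJ)/def2-SVP, the gas phase, with a barrier measured from the separated molecules. The calculation finds a barrier of 9.1 kcal/mol at ωB97M-V/def2-TZVP//B3LYP-D3(BJ)/def2-SVP in the gas phase, in electronic energy, above the separated molecules. With zero-point energy, the saddle point has a barrier of 9.0 kcal/mol at ωB97M-V/def2-TZVP//B3LYP-D3(BJ)/def2-SVP in the gas phase, in electronic energy with zero-point energy, above the separated molecules. Going from electronic energy to electronic energy with zero-point energy at B3LYP-D3(BJ)/def2-SVP in the gas phase moves the barrier, counted from the separated molecules, by 0.1 kcal/mol: the two values count as about the same. Enthalpy comes next, with a barrier of 9.0 kcal/mol at ωB97M-V/def2-TZVP//B3LYP-D3(BJ)/def2-SVP in the gas phase, in enthalpy, above the separated molecules. Going from electronic energy to enthalpy at B3LYP-D3(BJ)/def2-SVP in the gas phase moves the barrier, counted from the separated molecules, by 0.1 kcal/mol: the two values count as about the same. The free energy of activation is the difference in Gibbs energy between the transition state and the starting molecules, each taken in a stated standard state. The harmonic treatment gives a barrier of 21.8 kcal/mol at ωB97M-V/def2-TZVP//B3LYP-D3(BJ)/def2-SVP in the gas phase, in free energy (harmonic, 1 atm), above the separated molecules. Going from electronic energy to free energy (harmonic, 1 atm) at B3LYP-D3(BJ)/def2-SVP in the gas phase raises the barrier, counted from the separated molecules, by 12.7 kcal/mol. Low modes treated after Grimme give a barrier of 22.5 kcal/mol at ωB97M-V/def2-TZVP//B3LYP-D3(BJ)/def2-SVP in the gas phase, in free energy (low modes after Grimme, 1 atm), above the separated molecules. Going from electronic energy to free energy (low modes after Grimme, 1 atm) at B3LYP-D3(BJ)/def2-SVP in the gas phase raises the barrier, counted from the separated molecules, by 13.4 kcal/mol. The other standard state, with harmonic modes, gives a barrier of 19.9 kcal/mol at ωB97M-V/def2-TZVP//B3LYP-D3(BJ)/def2-SVP in the gas phase, in free energy (harmonic, 1 M), above the separated molecules. Going from electronic energy to free energy (harmonic, 1 M) at B3LYP-D3(BJ)/def2-SVP in the gas phase raises the barrier, counted from the separated molecules, by 10.8 kcal/mol. Both changes at once give a barrier of 20.6 kcal/mol at ωB97M-V/def2-TZVP//B3LYP-D3(BJ)/def2-SVP in the gas phase, in free energy (low modes after Grimme, 1 M), above the separated molecules. Going from electronic energy to free energy (low modes after Grimme, 1 M) at B3LYP-D3(BJ)/def2-SVP in the gas phase raises the barrier, counted from the separated molecules, by 11.5 kcal/mol.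

The geometries can stay while the electronic level changes. With the saddle point and the minima on both sides kept as optimised at B3LYP-D3(BJ)/def2-SVP, the barrier in electronic energy above the separated molecules in the gas phase comes to 4.0 kcal/mol at B3LYP-D3(BJ)/def2-SVP, 4.0 kcal/mol at B3LYP-D3(BJ)/6-31G(d), 8.1 kcal/mol at M06-2X/6-311+G(d,p), 8.3 kcal/mol at M06-2X/6-31G(d) and 9.1 kcal/mol at ωB97M-V/def2-TZVP. The same functional with another basis comes first. From B3LYP-D3(BJ)/def2-SVP to B3LYP-D3(BJ)/6-31G(d)//B3LYP-D3(BJ)/def2-SVP the barrier, counted from the separated molecules, moves by 0.0 kcal/mol: the two values count as about the same; both barriers are in electronic energy in the gas phase. The second functional comes next, with its two basis sets. With B3LYP-D3(BJ)/def2-SVP as the reference, M06-2X/6-311+G(d,p)//B3LYP-D3(BJ)/def2-SVP gives a barrier, counted from the separated molecules, that is 4.1 kcal/mol higher, in electronic energy in the gas phase. With B3LYP-D3(BJ)/def2-SVP as the reference, M06-2X/6-31G(d)//B3LYP-D3(BJ)/def2-SVP gives a barrier, counted from the separated molecules, that is 4.3 kcal/mol higher, in electronic energy in the gas phase.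

Continuum solvent comes last, on the level of the geometries. Going from the gas phase to a conductor-like polarizable continuum model of acetonitrile at B3LYP-D3(BJ)/def2-SVP, in electronic energy, raises the barrier, counted from the separated molecules, by 2.0 kcal/mol. Going from the gas phase to the SMD (solvation model based on density) continuum model of acetonitrile at B3LYP-D3(BJ)/def2-SVP, in electronic energy, raises the barrier, counted from the separated molecules, by 2.3 kcal/mol. The second solvent is treated with the same two models. Going from the gas phase to a conductor-like polarizable continuum model of toluene at B3LYP-D3(BJ)/def2-SVP, in electronic energy, raises the barrier, counted from the separated molecules, by 1.1 kcal/mol. Going from the gas phase to the SMD (solvation model based on density) continuum model of toluene at B3LYP-D3(BJ)/def2-SVP, in electronic energy, raises the barrier, counted from the separated molecules, by 2.1 kcal/mol.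

Where does the step lead? The step has a reaction energy of -35.8 kcal/mol at B3LYP-D3(BJ)/def2-SVP in the gas phase, in electronic energy, between the minima at the two ends of the path. The path also shows a reaction energy of -47.1 kcal/mol at ωB97M-V/def2-TZVP//B3LYP-D3(BJ)/def2-SVP in the gas phase, in electronic energy, between the minima at the two ends of the path.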